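`FC(F)(F)[C:3]#[N+:6][O-:8].C[C:7]1=[CH:2]CCC1=O`

The bonds to make are C3-C7 and O8-C2, and both can be read off the drawn reaction: `FC(F)(F)[C:3]#[N+:6][O-:8].C[C:7]1=[CH:2]CCC1=O>>C[C@@:7]12C(=O)CC[C@@H:2]1[O:8][N:6]=[C:3]2C(F)(F)F`. As drawn, from left to right, this step is a 1,3-dipolar cycloaddition of a nitrile oxide to an alkene. On the left stand two molecules. In the first, `[O-:8][N+:6]#[C:3]C(F)(F)F`, C3 carries the trifluoromethyl group and a triple bond to N6, N6 carries the formal plus charge, and O8 carries the formal minus charge. The second, `C[C:7]1=[CH:2]CCC1=O`, is a ketone in a five-membered carbon ring. Its ring double bond joins C7 and C2; C7 bears the methyl group and stands next to the carbonyl carbon, while C2 bears one hydrogen. On the right stands a single molecule, `C[C@@:7]12C(=O)CC[C@@H:2]1[O:8][N:6]=[C:3]2C(F)(F)F`, with two five-membered rings that share the bond between C7 and C2. The new ring runs C7, C3, N6, O8, C2. No bond breaks outright as drawn. C7-C2 drops to a single bond, and C3-N6, triple on the left, is a double bond on the right. The product has no formal charges. C7 now carries the methyl group, the carbonyl carbon, C2 and C3, and C2 carries O8, its hydrogen, C7 and a ring methylene carbon. Electronic energies in the gas phase are used throughout; reaction energies are differences between the separate, relaxed molecules of the two sides; only the level of the energy changes: the geometries are those of B3LYP-D3(BJ)/def2-SVP. The reaction energy of this step is -43.6 kcal/mol at B3LYP-D3(BJ)/def2-SVP, -37.3 kcal/mol at B3LYP-D3(BJ)/def2-TZVP: the reaction energy shifts by +6.3 kcal/mol. Among the 1,539 steps counted for this class, the median shift is +4.4 kcal/mol, with eight of ten between +3.3 kcal/mol and +5.6 kcal/mol; among those counted, this step lies over that span. Given a further step of the class, add 4.4 kcal/mol to the value at B3LYP-D3(BJ)/def2-SVP, and the result estimates its reaction energy at B3LYP-D3(BJ)/def2-TZVP, give or take 1.2 kcal/mol, that span's farthest reach from its median; the margin is on the shift between the two levels alone, not on how accurate either level is. On this step: -43.6 kcal/mol plus 4.4 kcal/mol gives -39.2 kcal/mol, where B3LYP-D3(BJ)/def2-TZVP gives -37.3 kcal/mol, 1.9 kcal/mol away, outside the margin. B3LYP-D3(BJ)/def2-TZVP puts this step's reaction energy too high: on the same geometries ωB97M-V/def2-TZVP gives -50.0 kcal/mol.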